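`CO/[CH:6]=[CH:8]/[CH:9]=[CH:2]/COC/[CH:4]=[CH:1]/OC`

Methoxy groups stand on two of the reacting atoms, C6 and C1, in `CO/[CH:6]=[CH:8]/[CH:9]=[CH:2]/COC/[CH:4]=[CH:1]/OC>>CO[C@@H:6]1[CH:8]=[CH:9][C@@H:2]2COC[C@H:4]2[C@@H:1]1OC`. The step drawn here, read from left to right, is an intramolecular Diels-Alder reaction. The reactant is a single open chain with no ring. Its conjugated diene spans C6, C8, C9 and C2, with the first methoxy group on the terminal carbon C6. The other diene terminus, C2, carries a methylene group, and an ether oxygen links that group to a second methylene group on C4. C4 is doubly bonded to C1, the carbon that bears the second methoxy group. All three carbon-carbon double bonds are drawn with E geometry. The product is a single bicyclic molecule: a six-membered carbocycle with one double bond is fused to a five-membered ring that holds the ether oxygen. Two bonds form: C6-C1 joins the two carbons that bear methoxy groups, and C2-C4 joins the two carbons that carry the methylene groups. The two rings share C2-C4. C6-C8, C9-C2 and C1-C4 each drop to a single bond, and C8-C9 rises to a double bond. In the product, C6, C2, C4 and C1 are stereocentres, each drawn with a defined configuration, and the methoxy groups stand on the neighbouring ring carbons C6 and C1. A single level serves throughout, B3LYP-D3(BJ)/def2-SVP in the gas phase, for geometries and harmonic frequencies too; the two reaction energies told here are taken between the reactant and the product, each at its lowest located minimum, as the product side's energy less the reactant side's; in this class one molecule becomes another; free energies are for ideal gases at 298.15 K, each species at 1 atm. This step has an electronic reaction energy of -21.1 kcal/mol; in free energy it stands at -14.8 kcal/mol: a correction of +6.3 kcal/mol. The correction splits into +1.6 kcal/mol from zero-point energy and thermal enthalpy and +4.7 kcal/mol from the entropy term. For the 14,077 computed steps of whatever class in which one molecule becomes another, the largest with 26 non-hydrogen atoms, the middle one of the corrections is 0.0 kcal/mol; four in five stay between -1.7 kcal/mol and +2.8 kcal/mol; so a step of no known class is estimated by its electronic reaction energy unchanged, with 2.8 kcal/mol as the margin. In this one class 360 steps are counted: median correction +7.5 kcal/mol, four fifths of them between +6.3 kcal/mol and +9.1 kcal/mol; the step told here stands at the lower end of that range. The class's rule gives a further step's reaction energy in free energy as its electronic reaction energy plus 7.5 kcal/mol, give or take 1.6 kcal/mol, that range's farthest reach from its median; the margins told here describe the correction's spread, not the reaction energy's accuracy. This step by the coarser rule: -21.1 kcal/mol unchanged, against -14.8 kcal/mol from the calculation, a gap of 6.3 kcal/mol, outside that rule's margin of 2.8 kcal/mol. The class's rule yields -21.1 kcal/mol plus 7.5 kcal/mol, that is -13.6 kcal/mol, and leaves 1.2 kcal/mol to the computed -14.8 kcal/mol: inside the class's margin of 1.6 kcal/mol; on this step the class's rule is the closer of the two.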